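`CC(=O)N(C)[C:3]1=[CH:4][C:2](=[O:6])[C:9](=[O:10])[O:7]1>>CC(=O)N(C)[C:3]([CH:4]=[C:2]=[O:6])=[O:7].[C-:9]#[O+:10]`

`COc1ccc([C:3]2=[CH:4][C:2](=[O:6])[C:9](=[O:10])[O:7]2)cc1>>COc1ccc([C:3]([CH:4]=[C:2]=[O:6])=[O:7])cc1.[C-:9]#[O+:10]`

The two reactions drawn here belong to one class: read from left to right, each is a loss of carbon monoxide from a furan-2,3-dione to an alpha-oxoketene.

Both reactions start from the same five-membered ring and make the same bond changes. The ring runs O7, C9, C2, C4, C3 and closes through the bond from C3 back to O7. C9 and C2 are neighbouring carbonyl carbons, C9 carrying O10 and C2 carrying O6, while C4 bears the one ring hydrogen and is doubly bonded to C3. In the acetyl(methyl)amino member and the 4-methoxyphenyl member alike, two bonds break: O7-C9 and C9-C2. Neither reaction forms a bond between atoms that were unconnected. The ring opens, and C9 leaves with O10 as carbon monoxide. O7-C3 rises to a double bond, C4-C3 drops to a single bond, C2-C4 rises to a double bond, and C9-O10 rises to a triple bond. The one group that is changed sits on C3. In the acetyl(methyl)amino member, a nitrogen bearing a methyl group and an acetyl group is attached to C3. In the 4-methoxyphenyl member, C3 carries a benzene ring with a methoxy group at the opposite ring position. Neither breaking bond ends on C3, but C3 is bonded to O7, so the group stands next to an atom that loses a bond. Besides carbon monoxide, each member gives an alpha-oxoketene in which the group remains on the carbonyl carbon C3, joined through C4 to the ketene unit of C2 and O6.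

No lower barrier is named where the two lie within 1.0 kcal/mol; the energies in both media rest on the geometries optimised in the gas phase; both members' barriers are counted from the reactant at its lowest located minimum; the barriers are given in electronic energy, all of them at B3LYP-D3(BJ)/def2-SVP. For the acetyl(methyl)amino member the barrier in the gas phase is 23.6 kcal/mol, for the 4-methoxyphenyl member it is 29.2 kcal/mol; the acetyl(methyl)amino member's is the lower by 5.6 kcal/mol. In a conductor-like polarizable continuum model of toluene one finds a barrier of 25.8 kcal/mol for the acetyl(methyl)amino member and of 31.2 kcal/mol for the 4-methoxyphenyl member; the acetyl(methyl)amino member's is the lower by 5.4 kcal/mol. Between the gas phase and the conductor-like model of toluene the two barriers move by +2.2 kcal/mol (the acetyl(methyl)amino member) and +2.0 kcal/mol (the 4-methoxyphenyl member); the 4-methoxyphenyl member's barrier less the acetyl(methyl)amino member's makes a gap of +5.6 kcal/mol before the change and of +5.4 kcal/mol after, a move of 0.2 kcal/mol. Over 345 counted pairs, made of 238 reactions of this class, a single barrier moves by a median of 1.6 kcal/mol, the gap of a pair by a median of 0.2 kcal/mol, signs left aside; eight of ten gaps stay within 0.5 kcal/mol; counted over the 196 pairs whose gap is called in the gas phase: the same order in the conductor-like model of toluene in 185, the other order in none, too close to call in 11; this pair is one of those counted. For a further pair of this class, the gap in the gas phase stands for the gap in the conductor-like model of toluene, give or take 0.5 kcal/mol in eight cases of ten; a single barrier is another matter: its median move, 1.6 kcal/mol, is at least twice the gap's, 0.2 kcal/mol; none of these numbers says how accurate the continuum model is. For this pair the gap's move is 0.2 kcal/mol: within the 0.5 kcal/mol that covers eight cases of ten; the order of the two holds, with the acetyl(methyl)amino member the lower in the gas phase as in the conductor-like model of toluene.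

How often such an estimate holds was counted on some computed cases of the class; for further cases it may hold less often.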